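`F[C:4](/[CH:9]=[CH:7]/CCCC[CH:3]=[CH2:5])=[CH2:2]`

The forecaster thought of the fluorinated four-carbon unit C2, C4, C9 and C7 when it saw this drawing: `F[C:4](/[CH:9]=[CH:7]/CCCC[CH:3]=[CH2:5])=[CH2:2]>>F[C:4]1=[CH:9][C@@H:7]2CCCC[C@@H:3]2[CH2:5][CH2:2]1`.

As drawn, from left to right, this step is an intramolecular Diels-Alder reaction.

Let us read the drawing slowly, with the marker in hand. C2 is double-bonded to C4, and C9 is double-bonded to C7, with a single bond joining C4 and C9. The fluorine stands on C4. Four methylene carbons link C7 to C3, and C3 carries a double bond to the terminal carbon C5. Two bonds form, C7-C3 and C2-C5. C9-C4 rises to a double bond, and C7-C9, C4-C2 and C3-C5 each drop to a single bond. That much anyone at this board can read off the structures, so we turn to what the forecaster made of them.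

The forecaster reasoned that neither partner carries a strong activating group. It judged that the fluorine on C4 should pull a little density from the diene and should favour neither new bond. The forecaster expected the tether to decide how unevenly the two bonds close. The four-carbon link should hold C7 and C3 close, so C7-C3 should be the shorter of the two, and C2-C5 should stay longer. The forecaster reasoned that an unactivated diene and a plain terminal alkene should face an electronic barrier of their own. It argued that freezing the flexible chain into its folded form should add to that barrier in free energy. It expected a transition state lying roughly midway along the path.

Now we go to the calculation. Its saddle point has the cis shape: the two rings meet at C7-C3, and the ring fusion there is cis. We find at this point a single imaginary frequency of 513i cm-1, and the path has a single stage.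

We take up the ruler. The path ends with C7-C3 at 1.54 Å at the product end of the path, and the optimised saddle point has C7-C3 at 2.31 Å at the transition state. The forecast of 2.15 Å for C7-C3 turned out 0.16 Å too short.

The terminal carbons are our next pair. Here the path ends with C2-C5 at 1.54 Å at the product end of the path, and the saddle point has C2-C5 at 2.20 Å at the transition state. The forecast of 2.35 Å for C2-C5 turned out 0.15 Å too long, which counts as a hit. Written side by side on the board, C7-C3 at the transition state, 2.31 Å, is longer than C2-C5, 2.20 Å. The forecast that C7-C3 would be the shorter of the two does not hold.

Now the electrons: by bond order is meant the Wiberg bond order in the IAO basis, by charge the IAO charge, at B3LYP-D3(BJ)/def2-SVP. For the two new bonds the saddle point carries C7-C3 with a bond order of 0.33 at the transition state and C2-C5 with a bond order of 0.39. Among the bonds of the drawn skeleton we note C9-C4 with a bond order of 1.34 and C7-C9 with a bond order of 1.50, and beside them C4-C2 with a bond order of 1.46 and C3-C5 with a bond order of 1.52. Turning to progress, C7-C3 has made 33% of its change in bond order, and C2-C5 has made 39% of its change in bond order. On average the two forming bonds stand at 36% of their change in bond order.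

Where, then, does the saddle point stand along the path? The blind forecast that the transition state would be central does not hold: this is an early transition state.

Energies are next on the board: here the level is ωB97M-V/def2-TZVP//B3LYP-D3(BJ)/def2-SVP in the gas phase, energies are told in free energy (low modes after Grimme, 1 M) and a barrier is measured from the minimum at the reactant end of the path, save where something else is named. Between the two ends of the step we write down a reaction energy of -31.4 kcal/mol at ωB97M-V/def2-TZVP//B3LYP-D3(BJ)/def2-SVP in the gas phase, in free energy (low modes after Grimme, 1 M), between the minima at the two ends of the path. For the climb to the saddle point the calculation gives a barrier of 31.9 kcal/mol at ωB97M-V/def2-TZVP//B3LYP-D3(BJ)/def2-SVP in the gas phase, in free energy (low modes after Grimme, 1 M), above the minimum at the reactant end of the path. The blind forecast of 30.0 kcal/mol for the barrier in free energy (low modes after Grimme, 1 M) above the minimum at the reactant end of the path at ωB97M-V/def2-TZVP//B3LYP-D3(BJ)/def2-SVP in the gas phase turned out 1.9 kcal/mol too low, which counts as a hit.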